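`CC(C)[C:9](C)=[C:1]=O.FC(F)(F)[CH:7]=[O:4]`

The forecaster thought of a ketene meeting an aldehyde and closing a four-membered lactone ring. It reasoned that O4 would add through a lone pair to the ketene carbon C1, since the cumulated carbonyl should make C1 electrophilic. That contact was expected to be the leading interaction, and the forecaster reasoned that the terminal carbon C9 would close onto C7 later. The forecaster pictured a transition state with C1-O4 already well developed and C9-C7 still long. It concluded that the transition state would be central rather than early or late, because one bond should be substantially formed and the other barely begun, and because the reaction should release energy in forming two sigma bonds and a ring. The forecaster judged an uncatalysed cycloaddition of this kind to be intrinsically costly. It argued that the trifluoromethyl group should make C7 a better acceptor, and that the isopropyl and methyl groups should enrich the ketene terminus, so that both effects would bring the barrier down.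

The drawn structures fix what has to change. C9 bears a methyl group and an isopropyl group and is doubly bonded to C1, which carries the carbonyl oxygen. C7 bears the trifluoromethyl group and a hydrogen and is doubly bonded to O4. The drawn product contains a four-membered ring of C9, C1, O4 and C7. C9-C7 is one new bond and C1-O4 is the other. C9-C1 drops to a single bond and C7-O4 drops to a single bond. Partner A is `C[C:9](=[C:1]=O)C(C)C`, which bears C1 and C9, and partner B is `[O:4]=[CH:7]C(F)(F)F`, which bears O4 and C7.

How far apart are the atoms of the new bonds at the saddle point? The optimised structure has C9-C7 at 1.94 Å at the transition state. The forecast of 2.35 Å for C9-C7 is 0.41 Å longer than the calculated value. The closed ring has C9-C7 at 1.57 Å at the product end of the path. At the other contact the calculation locates C1-O4 at 2.23 Å at the transition state. The forecast of 1.80 Å for C1-O4 is 0.43 Å shorter than the calculated value. In the closed ring the same two atoms stand with C1-O4 at 1.38 Å at the product end of the path.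

Distances alone leave open how much of each bond exists at that point, and for this question the bond orders are of Wiberg's kind, in the IAO basis and the charges are IAO charges, at B3LYP-D3(BJ)/def2-SVP. The saddle point carries a C9-C7 bond order of 0.50 at the transition state and a C1-O4 bond order of 0.19. Beside these stand a C9-C1 bond order of 1.24 and a C7-O4 bond order of 1.39. C9-C7 has covered 51% of the way to its product bond order, and C1-O4 has covered 18% of the way to its product bond order. The blind forecast that C1-O4 would lead and C9-C7 would close later does not hold. On average the two forming bonds stand at 35% of their change in bond order, and the calculation adds a synchronicity of 0.53 at the transition state. That leaves the place of the saddle point on the path. The blind forecast that the transition state would be central does not hold: the transition state is early. Along the path C1-O4 lags behind C9-C7, and along the path the bonds change in one stage.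

How much charge has crossed between the two molecules by then? Partner A has given up 0.38 e of charge at the transition state, and partner B has taken up 0.38 e of charge at the transition state. On the oxygen the path runs from O4 with a charge of -0.33 e at the reactant end of the path to O4 with a charge of -0.56 e at the transition state. The atom opposite it runs from C1 with a charge of 0.39 e at the reactant end of the path to C1 with a charge of 0.53 e at the transition state. The frontier orbitals belong beside that transfer. The gap from the HOMO of partner B to the LUMO of partner A at B3LYP-D3(BJ)/def2-SVP, 7.5 eV, is larger than the gap from the HOMO of partner A to the LUMO of partner B at B3LYP-D3(BJ)/def2-SVP, 3.7 eV.

What does the step cost in energy, and what does it return? For this question, energies are given in electronic energy at ωB97M-V/def2-TZVP//B3LYP-D3(BJ)/def2-SVP in the gas phase, unless something else is named, and a barrier is counted from the separated molecules. Across the whole step the calculation finds a reaction energy in electronic energy between the separate, relaxed molecules of the two sides at ωB97M-V/def2-TZVP//B3LYP-D3(BJ)/def2-SVP in the gas phase that comes to -40.2 kcal/mol. One division of the climb separates what distortion of each molecule costs from the interaction between them. The 17.7 kcal/mol of electronic energy to distort partner A, the 16.3 kcal/mol of electronic energy to distort partner B and the electronic interaction energy of -15.9 kcal/mol between them add up to the barrier of 18.1 kcal/mol in electronic energy above the separated molecules at B3LYP-D3(BJ)/def2-SVP in the gas phase. Counted by the convention above, the step has a 20.2 kcal/mol barrier in electronic energy above the separated molecules at ωB97M-V/def2-TZVP//B3LYP-D3(BJ)/def2-SVP in the gas phase. The blind forecast of 27.0 kcal/mol for the barrier in electronic energy above the separated molecules at ωB97M-V/def2-TZVP//B3LYP-D3(BJ)/def2-SVP in the gas phase lies 6.8 kcal/mol over the calculated value.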